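The reactant `C/[C:3](C[C:7](=O)[NH:9]O)=[N:8]/N` carries two functional ends joined by one methylene group. On one side stands C3, which bears a methyl group and is doubly bonded to N8; N8 in turn carries an amino group. On the other side stands the carbonyl carbon C7, which is bonded to N9; N9 bears one hydrogen and a hydroxyl group. In the product `C[C:3]1([N:8](N)[NH:9]O)C[C:7]1=O` the methylene carbon, C3 and C7 make up a three-membered ring that keeps the carbonyl oxygen on C7. Three bonds are redrawn to get there. C7-C3 forms and closes the ring. N9-N8 forms, so that the hydroxyl-bearing nitrogen ends up on the nitrogen that stands on C3. N9-C7 breaks. C3-N8 drops to a single bond. The four reacting atoms C3, C7, N9 and N8 lie in a ring of four atoms at the transition state.

From the structures alone the forecaster reasoned that N8 could attack N9 while the bond from N9 to the carbonyl carbon loosens. It reasoned that the two carbons are both electrophilic in the starting material, so the ring closure should become feasible only once C7 has been released from N9. The nitrogen transfer was therefore expected to come first and the ring closure second, and the forecaster pictured a path through one transition state in two distinguishable stages. The forecaster judged the product to be costly to make, so the transition state should look like the product and lie late. The same features, with no medium to help, led the forecaster to expect a very high barrier.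

To follow the path, two conventions are needed. For the energies, the level is B3LYP-D3(BJ)/def2-SVP in the gas phase and the energies are given in electronic energy, unless something else is named; a barrier is counted from the minimum at the reactant end of the path. For the bonds, the bond orders are of Wiberg's kind, in the IAO basis and the charges are IAO charges.

The place to look at near the start of the stretch is the gap between the two carbons and the gap between the two nitrogens, set beside the bond that N9 still has to the carbonyl carbon: 25% into the stretch of the path in which the bonds change, the electronic energy at B3LYP-D3(BJ)/def2-SVP in the gas phase stands at 26.7 kcal/mol above the minimum at the reactant end of the path; C7-C3 is 2.16 Å long (bond order 0.08), N9-N8 is 2.77 Å long (0.00), N9-C7 is 1.42 Å long (1.05).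

The next thing to look at is the top of the profile, where all three bonds that form or break in the four-membered ring can be read side by side. The calculation finds that 60% into that stretch the energy stands at 87.9 kcal/mol; C7-C3 is 1.55 Å long (bond order 0.78), N9-N8 is 1.99 Å long (0.43), N9-C7 is 1.55 Å long (0.78). This point is the saddle point itself: the transition state lies at 60% of the stretch of the path in which the bonds change. On the position of the transition state: the blind forecast that the transition state would be late does not hold: judged by how far the bond changes have come, the transition state is central.

What remains is the sequence of the bond changes. For the bond that is given up, the calculation finds that along the path C7-C3 changes before N9-C7, and along the path N9-N8 changes before N9-C7. The forecast that the ring could close only once C7 had been released from N9 therefore does not hold. On the two new bonds: the blind forecast that N9-N8 would change before C7-C3 along the path has the numbers leaning against it: they put C7-C3 ahead, though not by enough on every measure for a firm call. On the shape of the path: the forecast that the path would run in two stages does not hold: along the path the bonds change in one stage.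

How high is the climb? The calculation gives a barrier of 87.9 kcal/mol in electronic energy above the minimum at the reactant end of the path at B3LYP-D3(BJ)/def2-SVP in the gas phase. A single-point energy on the same geometries gives a barrier of 92.3 kcal/mol in electronic energy above the minimum at the reactant end of the path at ωB97M-V/def2-TZVP//B3LYP-D3(BJ)/def2-SVP in the gas phase. On the height: the blind forecast of 62.0 kcal/mol for the barrier in electronic energy above the minimum at the reactant end of the path at B3LYP-D3(BJ)/def2-SVP in the gas phase came out 25.9 kcal/mol too low.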